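Look at what sits on the reacting atoms in the drawing: `C[S@:7](=[O:8])[C:9](C)(C)[CH2:4]c1c(F)c(F)c(F)c(F)c1F>>C[S:7][OH:8].C[C:9](C)=[CH:4]c1c(F)c(F)c(F)c(F)c1F`. As drawn, from left to right, this step is a sulfoxide syn elimination. The starting material is a methyl sulfoxide: S7 carries a methyl group, the oxygen O8 and the carbon C9, and the drawing fixes the configuration at sulfur. C9 carries two methyl groups besides S7 and C4. C4 is a methylene carbon with H4 and one further hydrogen, and its remaining bond goes to a benzene ring in which all five free positions hold fluorine. Between O8 and H4 the drawing has S7, C9 and C4 in a row. In the step, H4 passes from C4 to O8: the H4-O8 bond forms and the H4-C4 bond breaks. The C9-S7 bond also breaks, and C4-C9 rises to a double bond. One molecule becomes two. The sulfur fragment leaves as a sulfenic acid, a methyl group on sulfur and a hydroxyl oxygen on the same sulfur; its sulfur-oxygen bond is drawn single where the sulfoxide has it double, and the configuration mark at sulfur is gone. The other product is a trisubstituted alkene, with two methyl groups on C9 at one end of the double bond and the fluorinated ring and one hydrogen on C4 at the other. A barrier is counted from the reactant at its lowest located minimum; one level serves throughout, B3LYP-D3(BJ)/def2-SVP, and the energies are electronic; the structures are the gas-phase ones throughout, and a solvent model is laid on them in single-point calculations. This step's barrier is 21.8 kcal/mol in the gas phase and 22.9 kcal/mol in a conductor-like polarizable continuum model of toluene, and the shift is +1.1 kcal/mol. Looking at all 106 counted steps of this class, this change of medium moves the barrier by +1.1 kcal/mol in the median; +0.4 kcal/mol to +1.6 kcal/mol covers eight of ten steps; this step, itself counted, lies within that span. If a further step of this class is in question, add 1.1 kcal/mol to the value in the gas phase, and the result estimates that step's barrier in the conductor-like model of toluene; the margin on that is 0.7 kcal/mol, the span's greatest distance from the median; the margin is as wide as the shift scatters in the class and says nothing of a model's accuracy; at 0.7 kcal/mol the margin is over half of the median's 1.1 kcal/mol: the rule says which way the barrier shifts rather than how far. Put to this step, the rule gives 21.8 kcal/mol plus 1.1 kcal/mol, or 22.9 kcal/mol: to the tenth the barrier computed in the conductor-like model of toluene; with nothing added the gap would be 1.1 kcal/mol. This step's gas-phase barrier is better taken from ωB97M-V/def2-TZVP, which on the same geometries gives 34.6 kcal/mol.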